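`COC[c:3]1nc[cH:6][n:7][n:2]1.CO[C:1]#[CH:8]`

Which of the bonds C3-C8, C6-C1, C3-N2 and N7-C6 have to be made, and which broken? Read them off the step as you see it drawn: `COC[c:3]1nc[cH:6][n:7][n:2]1.CO[C:1]#[CH:8]>>COC[c:3]1nc[cH:6][c:1](OC)[cH:8]1.[N:7]#[N:2]`. The step drawn here, read from left to right, is a Diels-Alder reaction of a triazine or pyridazine with an alkyne in which dinitrogen leaves in the same kinetic step. From the saddle point the path followed at this level leads down to the aromatic ring and dinitrogen and passes the bicyclic adduct's geometry without stopping at a minimum. What do you have on the left? One molecule is a triazine, a six-membered ring of three nitrogens and three carbons, with a methoxymethyl group on one ring carbon. The other is methoxyacetylene, an alkyne with a methoxy group on one end and a hydrogen on the other. And on the right? You find a pyridine with two substituents, a methoxy group and a methoxymethyl group, and beside it dinitrogen. C3-C8 and C6-C1 are new on the right, and C3-N2 and N7-C6 are gone. What do the reacting carbons carry? C3 bears the methoxymethyl group, and its new neighbour C8 bears a hydrogen. C6 bears a hydrogen, and its new neighbour C1 bears the methoxy oxygen. Where do N2 and N7 end up? On the left they are bonded to each other in the ring, and on the right they are the two atoms of dinitrogen, joined by a triple bond. C1 and C8, the two ends of the alkyne's triple bond, are neighbouring ring atoms of the pyridine, with C1 between C8 and C6. Both levels are run on one set of geometries, from B3LYP-D3(BJ)/def2-SVP; electronic energies in the gas phase are used throughout; by reaction energy is meant the difference between the separate, relaxed molecules of the two sides. For this step the calculation gives a reaction energy of -108.9 kcal/mol at B3LYP/def2-SVP and of -111.9 kcal/mol at B3LYP-D3(BJ)/def2-SVP; that is a shift of -3.0 kcal/mol. Among the 156 steps counted for this class, the shift has a median of -3.9 kcal/mol, eight of ten from -5.6 kcal/mol to -2.8 kcal/mol; among those counted, this step lies inside that span. On a further step of the class, the class's rule gives its reaction energy at B3LYP-D3(BJ)/def2-SVP as the one at B3LYP/def2-SVP less 3.9 kcal/mol, with a margin of 1.7 kcal/mol, that span's farthest reach from its median; it is the shift's spread that the margin measures: how near either level comes to the true value is another matter. Applied to this step, the rule turns -108.9 kcal/mol into -112.8 kcal/mol (less 3.9 kcal/mol); the calculation at B3LYP-D3(BJ)/def2-SVP has -111.9 kcal/mol, a gap of 0.9 kcal/mol, inside the margin.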